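Start with what sits on the reacting atoms of `CC[C:9](C)=[C:3]=O.CC(C)[CH:7]=[C:5]=O>>CC[C@:9]1(C)[C:3](=O)[C@H:7](C(C)C)[C:5]1=O`. The molecule `CC[C:9](C)=[C:3]=O` carries an ethyl and a methyl group on C9, and C9 has no hydrogen; its neighbour C3 bears the oxygen. The molecule `CC(C)[CH:7]=[C:5]=O` carries an isopropyl group and one hydrogen on C7, and its neighbour C5 bears the oxygen. The step drawn here, read from left to right, is a [2+2] cycloaddition of two ketenes to a cyclobutane-1,3-dione. Which bonds change, then? Read the labels across the arrow. C9-C5 forms, and C3-C7 forms, each joining the oxygen-bearing carbon of one molecule to the substituted carbon of the other. Within the molecules, C9-C3 drops to a single bond, and C7-C5 drops to a single bond. What is new in the product? A four-membered ring runs through C9, C3, C7 and C5, with C3 and C5 as its two ring carbonyl carbons. C9 now has four carbon neighbours, C7 has three and its hydrogen, and both are drawn as stereocentres. Counted from the separated molecules: electronic energies, gas phase, geometries from B3LYP-D3(BJ)/def2-SVP throughout. Between B3LYP-D3(BJ)/def2-SVP and B3LYP-D3(BJ)/def2-TZVP this step's barrier moves by +3.4 kcal/mol: from 11.6 kcal/mol to 15.0 kcal/mol. The 50 steps of its class computed alike show +3.1 kcal/mol in the median for that change, eight of ten between +1.8 kcal/mol and +4.0 kcal/mol: this step lies inside that span. For a next step computed alike expect the barrier at B3LYP-D3(BJ)/def2-TZVP within 1.3 kcal/mol of its barrier at B3LYP-D3(BJ)/def2-SVP plus the class's median: the sum lay that near in eight of ten or more of the steps counted. This step's own barriers, 11.6 kcal/mol at B3LYP-D3(BJ)/def2-SVP and 15.0 kcal/mol at B3LYP-D3(BJ)/def2-TZVP, differ by 3.4 kcal/mol; with the median added the sum reads 14.7 kcal/mol and misses by 0.3 kcal/mol: within the allowance. This step is itself among the 50 steps counted.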